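Every atom keeps its partners through this step, and the first and last forms are drawn alike. Have a look at `O(C(OC)[C@@H]1CSCN1C([C@@H:2]1CS[CH2:4][N:6]1[C:1](=[O:3])[CH2:5]C1Cc2ccccc2C1)=O)C`, compound P, and at `N(CCCC)c1c2[CH2:9][N:11]([CH2:10]Cc2nc(n1)N)[C:7](=[O:8])[c:12]1sc(nc1)N`, compound Q. Each shows a turn about the carbon-nitrogen bond in a tertiary amide. In both drawings the nitrogen of the axis belongs to a ring, two ring carbons flank it, and its third partner is a carbonyl carbon. The source of both geometries and energies is a neural network potential named OrbMol v2. The differences start with the ring. In compound P, N6 sits in a five-membered ring that also holds a sulfur atom. C4 is a methylene between N6 and that sulfur, while C2 is a ring carbon carrying a second amide carbonyl. In compound Q, N11 sits in a six-membered ring fused to a pyrimidine, and C9 and C10 are both methylenes. C9 is attached straight to the pyrimidine, and C10 leads to one further methylene before the ring closes. The acyl side differs too. C1 of compound P carries the methylene C5, which leads to a five-membered carbon ring fused to benzene. C7 of compound Q carries C12, a carbon of an aromatic five-membered ring with sulfur, nitrogen and an amino group. The measure is gas-phase electronic energy, from the first minimum. The first amide takes a climb of 17.6 kcal/mol to the saddle point for compound P. Each barrier comes from one starting conformer only. At the start C4 of compound P stands on the side of O3, and at the end C2 does. At the start C1-N6 of compound P is 1.37 Å, at the saddle point 1.45 Å, at the end 1.37 Å. The group joined through C1-C5 of compound P turns as well. The end of compound P lies at 0.5 kcal/mol against the start, which counts as level. The second amide needs a climb of 12.5 kcal/mol to the saddle point for compound Q and a barrier of 11.2 kcal/mol for the way back of compound Q. Counted from the start, the final form of compound Q is 1.3 kcal/mol higher. C10 and C9 of compound Q trade places: C10 is on the side of O8 at the start, C9 at the end. At the start the torsion angle O8-C7-N11-C9 of compound Q is about 155°, at the transition state 67°, at the end about 0°. The torsion O8-C7-N11-C10 of compound Q is about 0° at the start, -61° at the saddle point and about -155° at the end. At the saddle point both groups on N11 of compound Q lean toward O8, one on each face of the carbonyl plane. At the saddle point the total of the bond angles around N11 of compound Q comes to about 335°; it is 356° at the start and 357° at the end. C7-N11 of compound Q goes from 1.37 Å at the start to 1.44 Å at the transition state and to 1.37 Å at the end. C7-O8 of compound Q is 1.22 Å at the start, 1.21 Å in the transition structure and 1.22 Å at the end. At the transition state C7-C12 of compound Q comes to 1.45 Å; it is 1.48 Å at the start and 1.48 Å at the end. C7-C12 of compound Q turns as well on the way. OrbMol v2 approximates ωB97M-V/def2-TZVPD. Far from the axis, compound P ends in a second sulfur-bearing five-membered ring with a carbon holding two methoxy groups, and compound Q keeps its butylamino chain on the pyrimidine. Each molecule has one computed saddle point here, and others may exist. Now set the two climbs side by side. The barrier of compound P is 5.1 kcal/mol higher than that of compound Q. Remember that one nitrogen sits in a sulfur-bearing five-membered ring and the other in a six-membered ring fused to a pyrimidine, and that one carbonyl carries a methylene and the other an aromatic ring. These are different molecules, so a gap in barrier need not come from the axis alone.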